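`[Rh+2:7]<-1<-2<-3<-4(<-[n:6]5c([NH:5]C6CCCCC6)[nH]c(=O)cc5-c5cccc[cH:3]5)([O:4]C(C(C)(C)C)=[O:1])<-[cH]5[cH]1[cH-]4[cH]2[cH]53`

Much stays put through this step. The cyclopentadienyl ring stays on Rh7, and N6 stays on Rh7 too. The ring with N6 keeps its carbonyl and its aryl group. H5 stays on the nitrogen of the cyclohexylamino group. Now the step itself. `[Rh+2:7]<-1<-2<-3<-4(<-[n:6]5c([NH:5]C6CCCCC6)[nH]c(=O)cc5-c5cccc[cH:3]5)([O:4]C(C(C)(C)C)=[O:1])<-[cH]5[cH]1[cH-]4[cH]2[cH]53>>[Rh+2:7]1<-2<-3<-4<-5(<-[cH]6[cH]2[cH]5[cH-]4[cH]63)(<-[O:4]=C(C(C)(C)C)[OH:1])<-[n:6]2c(-c3[c:3]1cccc3)cc(=O)[nH]c2[NH:5]C1CCCCC1`

Both energies and geometries come from OrbMol v2, which is a neural network potential. I read the drawing first. Arrows in the drawing mark ligand atoms that lend electrons to the metal, and neighbouring carbons with arrows are held side-on as one unit. At the start Rh7 carries cyclopentadienyl and pivalate. N6 sits on the metal as well. H3 sits on C3, an ortho carbon of the aryl ring. At the start C3 is within reach of Rh7, a contact that is not drawn. In the drawing Rh7-C3 and H3-O1 form while C3-H3 breaks. In kind, the step is a metalation of an aromatic carbon by rhodium, with the proton passed to a bound carboxylate. O4 carries the metal at the start, and O1 hangs free, bonded only to the carboxyl carbon. At the end O1 is the hydroxyl oxygen of the acid, and O4 is its carbonyl oxygen on Rh7. The new chelate ring runs through Rh7, C3, the aryl carbon next to it, the ring carbon next to that, and N6. Opening the carboxylate chelate comes before this step and is not in the barrier. The whole is a singly charged cation, taken without a counterion.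

The forecaster, who saw the drawing, the type of step and a note on the start, and no number, judged that the plain cyclopentadienyl ring left the rhodium quite electrophilic, with less electron density and less crowding than a permethylated ring. It reasoned that N6 already anchored the arene and C3 already touched Rh7, so much of the cost was paid in the starting minimum and the barrier ought to stay moderate. It saw O1 free and strongly basic, well placed to take H3, and gave the tert-butyl group little direct effect beyond a slight push of electrons onto the oxygen. It thought H5 probably formed a hydrogen bond to the carboxylate at the start, which stabilised that minimum and added a little to the barrier. For the whole step it weighed a strong rhodium-aryl bond and an unstrained metallacycle against a carboxylate anion turning into a neutral acid and a weakened hydrogen bond, and it judged that these roughly cancelled and left the step slightly uphill. It pictured the saddle as carboxylate-assisted, with proton transfer well advanced and the metal-carbon bond nearly formed.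

Now the calculation. OrbMol v2 was fitted to ωB97M-V/def2-TZVPD; a small network trained at this level on similar steps corrected the electronic energies. The electronic energies hold no zero-point energy, while a hydrogen moves in this step. The measure is gas-phase electronic energy, from the first minimum. The step takes a climb of 9.4 kcal/mol to the saddle point. The barrier is that of a single starting conformer. On the barrier the forecaster offered 11.0 kcal/mol, which is 1.6 kcal/mol too high. The end lies 9.1 kcal/mol below the start. On the end minus the start the forecaster gave 2.0 kcal/mol, which is 11.1 kcal/mol too high. The profile also holds a barrier that comes to 18.5 kcal/mol for the way back.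

Now the geometry. I start with the bond to the metal. At the saddle point Rh7-C3 stands at 2.19 Å; it is 2.47 Å in the reactant form and 2.02 Å in the product form. The guess for Rh7-C3 in the transition structure, 2.20 Å, turned out 0.01 Å too long. Then the bond that breaks. C3-H3 is 1.08 Å in the reactant form and 1.30 Å at the saddle point. For C3-H3 at the saddle point the guess was 1.35 Å, 0.05 Å too long. Then the oxygen that takes the proton. At the saddle point H3-O1 is 1.37 Å, in the product form 0.98 Å. At the transition state the angle C3-H3-O1 comes to 167°. I turn to the atoms that stay on the metal. Rh7-N6 is 2.10 Å in the reactant form, 2.08 Å at the transition state and 2.08 Å in the product form. Rh7-O4 passes from 2.04 Å in the reactant form to 2.08 Å at the saddle and to 2.14 Å in the product form. I check the angles at rhodium. At the saddle point the angle N6-Rh7-C3 is 77°, in the product form 79°. The angle O4-Rh7-C3 measures 102° in the transition state. Last comes the amino hydrogen. At the transition state the contact H5···O4 is 2.1 Å; it is 2.0 Å in the reactant form and 2.5 Å in the product form.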